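A: Look at what sits on the reacting atoms in `Clc1ccc([C@H:2]([F:7])[CH2:3][SiH3:1])cc1>>[F:7][SiH3:1].Clc1ccc([CH:2]=[CH2:3])cc1`. C2 carries the fluorine F7 and a para-chlorophenyl ring. C3, its neighbour, is a methylene carbon that carries the silyl group with Si1, and that silicon has three hydrogens.

B: Which bonds change between the two sides?

A: Si1-F7 forms, while Si1-C3 and C2-F7 break. C3-C2 rises to a double bond, and the ring stays as drawn.

B: What do we call the step?

A: As drawn, from left to right, this step is a four-centre beta-elimination of a 2-substituted ethylsilane.

B: Where do the structures come from?

A: The saddle point and the minima on both sides were optimised at B3LYP-D3(BJ)/def2-SVP. Every other level here is a single point on those geometries.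

B: What stays open, then?

A: How high is the barrier at the geometry's own level? What is the reaction energy? And how far does each number differ from level to level?

B: Start with the geometry's own level.

A: Unless the sentence names something else, read every energy as electronic energy at B3LYP-D3(BJ)/def2-SVP in the gas phase and every barrier as measured from the reactant at its lowest located minimum. The calculation gives a barrier of 31.3 kcal/mol in electronic energy above the reactant at its lowest located minimum at B3LYP-D3(BJ)/def2-SVP in the gas phase. For the two sides it has a reaction energy that comes to -9.6 kcal/mol in electronic energy between the separate, relaxed molecules of the two sides at B3LYP-D3(BJ)/def2-SVP in the gas phase.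

B: Now change the basis set alone. What does B3LYP-D3(BJ)/def2-TZVP give?

A: The saddle point carries a barrier of 27.2 kcal/mol in electronic energy above the reactant at its lowest located minimum at B3LYP-D3(BJ)/def2-TZVP//B3LYP-D3(BJ)/def2-SVP in the gas phase. The step has a reaction energy that comes to -18.1 kcal/mol in electronic energy between the separate, relaxed molecules of the two sides at B3LYP-D3(BJ)/def2-TZVP//B3LYP-D3(BJ)/def2-SVP in the gas phase. From B3LYP-D3(BJ)/def2-SVP to B3LYP-D3(BJ)/def2-TZVP//B3LYP-D3(BJ)/def2-SVP the barrier, counted from the reactant at its lowest located minimum, falls by 4.1 kcal/mol; both barriers are in electronic energy in the gas phase.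

B: Then the other levels, one at a time. What about M06-2X/def2-TZVP?

A: Here the saddle point carries a barrier of 33.8 kcal/mol in electronic energy above the reactant at its lowest located minimum at M06-2X/def2-TZVP//B3LYP-D3(BJ)/def2-SVP in the gas phase. The two sides differ by a reaction energy that comes to -16.3 kcal/mol in electronic energy between the separate, relaxed molecules of the two sides at M06-2X/def2-TZVP//B3LYP-D3(BJ)/def2-SVP in the gas phase. From B3LYP-D3(BJ)/def2-SVP to M06-2X/def2-TZVP//B3LYP-D3(BJ)/def2-SVP the barrier, counted from the reactant at its lowest located minimum, rises by 2.5 kcal/mol; both barriers are in electronic energy in the gas phase.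

B: And ωB97M-V/def2-TZVP?

A: The calculation arrives at a barrier of 30.2 kcal/mol in electronic energy above the reactant at its lowest located minimum at ωB97M-V/def2-TZVP//B3LYP-D3(BJ)/def2-SVP in the gas phase. For the step it has a reaction energy that comes to -14.1 kcal/mol in electronic energy between the separate, relaxed molecules of the two sides at ωB97M-V/def2-TZVP//B3LYP-D3(BJ)/def2-SVP in the gas phase. From B3LYP-D3(BJ)/def2-SVP to ωB97M-V/def2-TZVP//B3LYP-D3(BJ)/def2-SVP the barrier, counted from the reactant at its lowest located minimum, falls by 1.1 kcal/mol; both barriers are in electronic energy in the gas phase.

B: What remains is ωB97X-D/def2-TZVP. What does that one give?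

A: The saddle point carries a barrier of 32.2 kcal/mol in electronic energy above the reactant at its lowest located minimum at ωB97X-D/def2-TZVP//B3LYP-D3(BJ)/def2-SVP in the gas phase. The step has a reaction energy that comes to -13.9 kcal/mol in electronic energy between the separate, relaxed molecules of the two sides at ωB97X-D/def2-TZVP//B3LYP-D3(BJ)/def2-SVP in the gas phase. From B3LYP-D3(BJ)/def2-SVP to ωB97X-D/def2-TZVP//B3LYP-D3(BJ)/def2-SVP the barrier, counted from the reactant at its lowest located minimum, moves by 0.9 kcal/mol: the two values count as about the same; both barriers are in electronic energy in the gas phase.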